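`C[C@H:1]1[CH:3]=[C:4](c2ccco2)[CH2:2][N:9]=[N:6]1`

Two bonds have to break, C1-N6 and C2-N9, and no new pair of atoms gets joined in this step. The remaining changes are in bond order: C1-C3 rises to a double bond, C4-C2 rises to a double bond, N9-N6 rises to a triple bond, and C3-C4 drops to a single bond. The whole reaction with labels: `C[C@H:1]1[CH:3]=[C:4](c2ccco2)[CH2:2][N:9]=[N:6]1>>C/[CH:1]=[CH:3]/[C:4](c1ccco1)=[CH2:2].[N:9]#[N:6]`.

The reactant is `C[C@H]1C=C(c2ccco2)CN=N1`, a ring of six atoms, four of them carbon and two nitrogen. The labelled form is `C[C@H:1]1[CH:3]=[C:4](c2ccco2)[CH2:2][N:9]=[N:6]1`. Going round the ring: C1 is bonded to N6 and C3, C3 is doubly bonded to C4, C4 is bonded to C2, C2 is bonded to N9, and N9 is doubly bonded to N6, which links back to C1.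

Now the groups. C1 is a saturated ring carbon carrying a methyl group and one hydrogen, and it is drawn as a stereocentre. C2 is the other saturated ring carbon, a methylene with two hydrogens. C3 carries one hydrogen. C4 carries the furan ring, joined through the furan carbon next to the furan oxygen. The furan ring is drawn the same on both sides of the reaction.

Two molecules come out. One is dinitrogen, `[N:9]#[N:6]`, made of N9 and N6. The other is the open-chain diene `C=C(/C=C/C)c1ccco1`, labelled `C/[CH:1]=[CH:3]/[C:4](c1ccco1)=[CH2:2]`. Its four-carbon chain runs C1, C3, C4, C2. The methyl group stays on C1, which is no longer a stereocentre, and the double bond at C1 is drawn trans. The furan ring stays on C4, an inner carbon of the diene. C2 is the terminal methylene, right beside the furan-bearing C4. C3 keeps its hydrogen and is the other inner carbon of the diene.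

For this reaction's class there is a card, counted over 36 reactions that we computed ourselves; as drawn, each is a retro-Diels-Alder loss of dinitrogen from a 3,6-dihydropyridazine to a diene, and each has a path that joins its two ends; all of them start from a 3,6-dihydropyridazine with groups beside nitrogen and on the double bond, and vary in the group on a double-bond carbon of 3,6-dihydropyridazine, with a fixed methyl group on the saturated ring carbon on the far side of the double bond. A barrier counts from the minimum at the reactant end of the path; all energies are electronic, at ωB97M-V/def2-TZVP//B3LYP-D3(BJ)/def2-SVP in the gas phase. On the card the middle eight tenths of the barriers run from 11.6 kcal/mol to 12.9 kcal/mol, around a median of 12.3 kcal/mol. Tried on its own members, each left out in turn, the median of the others misses the calculated barrier by 0.5 kcal/mol on the mean; 97% of these estimates lie within two kcal/mol. For this reaction the estimate, the median of the other members, is 12.3 kcal/mol. The calculation gives a barrier of 12.3 kcal/mol. This barrier lies inside the span in which eight of ten of the card's barriers lie. The estimate came out exactly right, to the tenth; the card's mean error is 0.5 kcal/mol. At the saddle point, C1-N6: between 1.84 Å and 1.90 Å in eight of ten of the card's reactions, 1.87 Å by the card's estimate, 1.90 Å in the calculation; C2-N9: between 1.74 Å and 1.81 Å in eight of ten of the card's reactions, 1.78 Å by the card's estimate, 1.75 Å in the calculation. Judged by how far the bond changes have come, the transition state is early.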